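On the left of `CC(C)C[C:1]1=[CH:4][CH2:2][N:6]=[N:3][C@H:5]1C>>CC(C)C/[C:1]([CH:4]=[CH2:2])=[CH:5]\C.[N:6]#[N:3]`, an isobutyl group sits on C1 and a methyl group sits on C5. Going round the ring from C1 one meets C4, C2, N6, N3 and C5, which makes six ring atoms. The ring holds two double bonds as drawn, C4-C1 between carbons and N3-N6 between the two nitrogens. C4 carries one hydrogen, and C2 is a methylene carbon with two hydrogens. C5 carries its methyl group and one hydrogen, and it is the one stereocentre drawn in the ring. The two carbons bonded to nitrogen therefore differ: C2 bears no group beyond its hydrogens, while C5 bears the methyl group and stands right beside C1 with its isobutyl group. Neither nitrogen bears a substituent, and each has one carbon neighbour, N3 on C5 and N6 on C2.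

Now the change itself, read from the two sides of the arrow. Two bonds break: C2-N6 and C5-N3. N3-N6 rises to a triple bond, and those two atoms leave as `N#N`. The four carbons stay joined as a chain running C2, C4, C1, C5. C2-C4 rises to a double bond, C1-C5 rises to a double bond, and C4-C1 drops to a single bond. What remains is the open diene `[CH2:2]=[CH:4]/[C:1](=[CH:5]/C)CC(C)C`, with C4 and C2 as its vinyl end and C5 as an alkene carbon holding its hydrogen and methyl group. The isobutyl group carries no labelled atom and stays on C1. All of this happens in the same step.

The practical question for anyone planning around this ring is how high the barrier to that loss of nitrogen is.

Energies are electronic, at B3LYP-D3(BJ)/def2-SVP; the barrier is counted from the minimum at the reactant end of the path; each number in a solvent rests on single points at the gas-phase geometries and is set against the gas phase; 0.5 kcal/mol or less counts as about the same. For this step the calculation finds a barrier of 8.6 kcal/mol in the gas phase. With the conductor-like model, acetonitrile raises the barrier by 1.8 kcal/mol; toluene raises it by 1.0 kcal/mol. With SMD, acetonitrile raises the barrier by 2.3 kcal/mol; toluene raises it by 1.2 kcal/mol. The conductor-like model and SMD lie within 0.5 kcal/mol of each other in the barrier, for each solvent. The charges are IAO charges. The labelled atoms are the four ring carbons C1, C2, C4 and C5 and the two ring nitrogens N3 and N6, and the bonds that change at them are C2-N6, C5-N3, C2-C4, C1-C5, N3-N6 and C4-C1. The labelled atoms bear about as much charge, whatever its sign, at the transition state as at the reactant end of the path. Take 100 steps computed alike whose labelled atoms bear about as much charge, signs aside, at the transition state: acetonitrile in the conductor-like model lowers the barrier in 54 of them, leaves it about the same in 33 and raises it in 13; this step is among the 13 with the higher barrier; in SMD acetonitrile raises this step's barrier.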